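Which bonds have to be made and lost in `C[N+:4](=[CH2:9])[N-:5]C(=O)C(F)(F)F.[CH:8]#[CH:7]>>C[N:4]1[CH2:9][CH:8]=[CH:7][N:5]1C(=O)C(F)(F)F`?

The step drawn here, read from left to right, is a 1,3-dipolar cycloaddition of an azomethine imine to an alkyne.

C9-C8 and N5-C7 are the two bonds that have to be made, and both are new on the product side. C9-N4 drops to a single bond. C8-C7 is a triple bond in the alkyne and a double bond in the product. No pair of atoms bonded on the left is parted on the right.

On the left, the azomethine imine is an open chain with two bonded nitrogens at its centre. N4 bears the formal positive charge, a methyl group and the double bond to the methylene carbon C9. N5 bears the formal negative charge and a trifluoroacetyl group, bonded through its carbonyl carbon. The alkyne is ethyne, with one hydrogen on each of C7 and C8.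

The product is a single neutral molecule with a five-membered ring that holds two adjacent nitrogens. In that ring, the methylene carbon C9 stands between N4 and C8, C7 links C8 to N5, and each of C7 and C8 bears one hydrogen. The formal charges on N4 and N5 are gone.

By reaction energy is meant the difference between the separate, relaxed molecules of the two sides; electronic energies in the gas phase are used throughout; one set of geometries, optimised at B3LYP-D3(BJ)/def2-SVP, serves both levels. For this step the calculation gives a reaction energy of -57.8 kcal/mol at M06-2X/def2-TZVP and of -60.2 kcal/mol at ωB97M-V/def2-TZVP: a shift of -2.4 kcal/mol. Among the 137 steps counted for this class, the shift has a median of -3.2 kcal/mol, eight of ten from -4.0 kcal/mol to -2.5 kcal/mol; this step, one of those counted, lies over that span. For a further step in this class, take 3.2 kcal/mol off its reaction energy at M06-2X/def2-TZVP to estimate the one at ωB97M-V/def2-TZVP; 0.8 kcal/mol is the margin, as far as that span reaches from the median; such a margin covers the move from one level to the other and says nothing of the error left at the second. For this step the rule yields -57.8 kcal/mol less 3.2 kcal/mol, that is -61.0 kcal/mol; the calculation at ωB97M-V/def2-TZVP has -60.2 kcal/mol; the two values lie 0.8 kcal/mol apart, inside the margin; a step beyond the span's end nearer the median can still lie inside the margin, which is the span's longer side.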